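Which bonds have to be made and broken, and between which named atoms, when this one molecule gives two products: `CC(=O)O[CH2:3][CH2:6][S@:2](C)=[O:5]>>CC(=O)O[CH:3]=[CH2:6].C[S:2][OH:5]`?

The step drawn here, read from left to right, is a sulfoxide syn elimination.

H3-O5 is the new bond. H3-C3 breaks, C6-S2 breaks, C3-C6 rises to a double bond, and S2-O5 drops to a single bond. These five bonds are all that the step changes by label.

The reactant is an acetate ester with a sulfoxide group on its alcohol chain. The alkoxy oxygen of the ester stands on C3, a methylene carbon that also bears H3, a second hydrogen and C6. C6 is a methylene carbon as well: it carries two hydrogens and joins C3 to the sulfur atom S2. S2 bears a methyl group, O5 and C6, and it is drawn as a stereocentre. O5 is drawn with a double bond to S2 and has no other partner. No atom is drawn with a formal charge on either side of the arrow.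

Four bonds separate H3 from O5 in the drawn reactant: H3-C3, C3-C6, C6-S2 and the bond from S2 to O5. The hydrogen that is lost from carbon therefore sits on C3, the carbon that bears the ester oxygen, and the sulfur that is lost from carbon sits on the neighbouring C6. The acetyl group and the methyl group on sulfur stand unchanged on both sides.

Two molecules stand on the right. One is vinyl acetate, where C3 now bears the ester oxygen, one hydrogen and the double bond to C6, and C6 ends in two hydrogens. The other is methanesulfenic acid, where S2 now bears the methyl group and O5, and O5 bears the former H3.

Both barriers count from the reactant at its lowest located minimum, at B3LYP-D3(BJ)/def2-SVP, with geometries and harmonic frequencies of that level, as an ideal gas at 298.15 K and 1 atm; in this class one molecule passes through the saddle point.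

The Gibbs free energy of activation is the electronic barrier plus the changes in zero-point energy and thermal enthalpy, plus the entropy term, which is minus the temperature times the change in entropy.

27.3 kcal/mol in electronic energy, 21.7 kcal/mol in free energy: a correction of -5.6 kcal/mol.

One molecule keeps its translation and nearly all its rotation: the entropy term alone comes to -1.4 kcal/mol.

In the 66 reactions counted for this class the median correction is -4.0 kcal/mol, four in five from -4.8 kcal/mol to -3.1 kcal/mol; here it lies under that range.

For a further reaction of the class: its electronic barrier less 4.0 kcal/mol, margin 0.9 kcal/mol: enough in at least four of five counted reactions.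

27.3 kcal/mol less 4.0 kcal/mol leaves 23.3 kcal/mol; computed: 21.7 kcal/mol; the gap, 1.6 kcal/mol, lies outside the margin. With the geometries unchanged, a better level, ωB97M-V/def2-TZVP, gives this step an electronic barrier of 39.0 kcal/mol.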